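In `CC[C:8]#[N+:5][O-:4]` the carbon C8 carries an ethyl group and is triply bonded to N5, which bears a positive formal charge and holds the negatively charged O4. In `O=C1[CH:9]=[CH:1]C(=O)C(F)=C1` the two ring carbons C1 and C9 are joined by a double bond, each stands next to a carbonyl group, and the fluorine sits on the other double bond of the six-membered ring. The product `CC[C:8]1=[N:5][O:4][C@@H:9]2C(=O)C=C(F)C(=O)[C@H:1]12` shows what has to happen: C8-C1 forms and O4-C9 forms, C8-N5 drops to a double bond and C1-C9 drops to a single bond. At the saddle point the reacting atoms form a ring of five atoms.

How high is the barrier, and which number deserves that name? A convention comes ahead of any number: unless something else is named, an energy here is an electronic energy at ωB97M-V/def2-TZVP on geometries from B3LYP-D3(BJ)/def2-SVP in the gas phase, and a barrier is counted from the separated molecules.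

On that convention the calculation gives a barrier of 6.8 kcal/mol in electronic energy above the separated molecules at ωB97M-V/def2-TZVP//B3LYP-D3(BJ)/def2-SVP in the gas phase.

What does the vibrational ground state add? The same saddle point then shows a barrier of 7.8 kcal/mol in electronic energy with zero-point energy above the separated molecules at ωB97M-V/def2-TZVP//B3LYP-D3(BJ)/def2-SVP in the gas phase. In the thermal quantity next in line it has a barrier of 7.1 kcal/mol in enthalpy above the separated molecules at ωB97M-V/def2-TZVP//B3LYP-D3(BJ)/def2-SVP in the gas phase.

What happens on the way to free energy? Computed for the same climb is a barrier of 21.4 kcal/mol in free energy (harmonic, 1 atm) above the separated molecules at ωB97M-V/def2-TZVP//B3LYP-D3(BJ)/def2-SVP in the gas phase. As for the size of that step at the level of the geometry, going from electronic energy to free energy (harmonic, 1 atm) at B3LYP-D3(BJ)/def2-SVP in the gas phase raises the barrier, counted from the separated molecules, by 14.6 kcal/mol.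

Does the treatment of the low modes matter? With the other treatment the result is a barrier of 21.8 kcal/mol in free energy (low modes after Grimme, 1 atm) above the separated molecules at ωB97M-V/def2-TZVP//B3LYP-D3(BJ)/def2-SVP in the gas phase.

Which standard state is meant? The standard state of a free energy for dissolved species is a concentration of one mole per litre for every species, in place of a pressure of one atmosphere. Referred to that state, the step has a barrier of 19.5 kcal/mol in free energy (harmonic, 1 M) above the separated molecules at ωB97M-V/def2-TZVP//B3LYP-D3(BJ)/def2-SVP in the gas phase.

From where is the count taken? The two molecules can form a complex ahead of the saddle point, and that complex is a starting point of its own. Counted from there, the optimised structures yield a barrier of 15.5 kcal/mol in electronic energy above the complex of the two partners at ωB97M-V/def2-TZVP//B3LYP-D3(BJ)/def2-SVP in the gas phase. In free energy from the same zero the step has a barrier of 17.2 kcal/mol in free energy (harmonic, 1 M) above the complex of the two partners at ωB97M-V/def2-TZVP//B3LYP-D3(BJ)/def2-SVP in the gas phase.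

How far apart do the two zeros lie at the level of the geometry? There, counted from the complex of the two partners the barrier in electronic energy at B3LYP-D3(BJ)/def2-SVP in the gas phase is 12.2 kcal/mol higher than counted from the separated molecules. Keep basis-set superposition in mind: with a double-zeta basis, partners that sit close use each other's basis functions, so the complex and the saddle point both come out a few kcal/mol too low relative to the separated molecules.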